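`CO[C:6](=[CH2:4])[CH2:3][N+:7](C)(C)[O-:9]`

A methoxy group sits on C6 in the step `CO[C:6](=[CH2:4])[CH2:3][N+:7](C)(C)[O-:9]>>CO[C:6]([CH2:4][O:9][N:7](C)C)=[CH2:3]`. C6 also carries the methylene end C4 through a double bond and the methylene C3 through a single bond. C3 is bonded to N7, which bears two methyl groups, a formal positive charge and O9, and O9 has a formal negative charge.

The step drawn here, read from left to right, is a [2,3]-Meisenheimer rearrangement of an allylic amine oxide.

Which bonds change? C4-O9 forms and C3-N7 breaks. In the same step C6-C3 rises to a double bond and C4-C6 drops to a single bond. The methoxy group stays on C6, and the product carries no formal charges.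

Where do the structures come from? The saddle point and the minima on both sides were optimised at B3LYP-D3(BJ)/def2-SVP. Every other level named here is a single point on those structures.

How high is the barrier at the level of the geometry, and what is the energy of the whole step? Energies are given in electronic energy at B3LYP-D3(BJ)/def2-SVP in the gas phase and a barrier is counted from the reactant at its lowest located minimum, unless something else is named. For this rearrangement the calculation arrives at a barrier that comes to 15.0 kcal/mol in electronic energy above the reactant at its lowest located minimum at B3LYP-D3(BJ)/def2-SVP in the gas phase. Beside it stands a -16.1 kcal/mol reaction energy in electronic energy between the reactant and the product, each at its lowest located minimum at B3LYP-D3(BJ)/def2-SVP in the gas phase.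

What does B3LYP/6-31G(d) make of the step? This single point yields a barrier that comes to 17.7 kcal/mol in electronic energy above the reactant at its lowest located minimum at B3LYP/6-31G(d)//B3LYP-D3(BJ)/def2-SVP in the gas phase. The step as a whole has a -17.0 kcal/mol reaction energy in electronic energy between the reactant and the product, each at its lowest located minimum at B3LYP/6-31G(d)//B3LYP-D3(BJ)/def2-SVP in the gas phase. From B3LYP-D3(BJ)/def2-SVP to B3LYP/6-31G(d)//B3LYP-D3(BJ)/def2-SVP the barrier, counted from the reactant at its lowest located minimum, rises by 2.7 kcal/mol; both barriers are in electronic energy in the gas phase.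

Now keep that basis set and take M06-2X/6-31G(d): what comes out? The saddle point stands at a barrier that comes to 27.0 kcal/mol in electronic energy above the reactant at its lowest located minimum at M06-2X/6-31G(d)//B3LYP-D3(BJ)/def2-SVP in the gas phase. The two minima are separated by a -15.4 kcal/mol reaction energy in electronic energy between the reactant and the product, each at its lowest located minimum at M06-2X/6-31G(d)//B3LYP-D3(BJ)/def2-SVP in the gas phase. From B3LYP-D3(BJ)/def2-SVP to M06-2X/6-31G(d)//B3LYP-D3(BJ)/def2-SVP the barrier, counted from the reactant at its lowest located minimum, rises by 12.0 kcal/mol; both barriers are in electronic energy in the gas phase.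

What about ωB97X-D/6-311+G(d,p)? Here the rearrangement has a barrier that comes to 26.5 kcal/mol in electronic energy above the reactant at its lowest located minimum at ωB97X-D/6-311+G(d,p)//B3LYP-D3(BJ)/def2-SVP in the gas phase. The two ends of the path differ by a -10.5 kcal/mol reaction energy in electronic energy between the reactant and the product, each at its lowest located minimum at ωB97X-D/6-311+G(d,p)//B3LYP-D3(BJ)/def2-SVP in the gas phase. From B3LYP-D3(BJ)/def2-SVP to ωB97X-D/6-311+G(d,p)//B3LYP-D3(BJ)/def2-SVP the barrier, counted from the reactant at its lowest located minimum, rises by 11.5 kcal/mol; both barriers are in electronic energy in the gas phase.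

And with the basis set of ωB97X-D/def2-TZVP? This single point yields a barrier that comes to 26.1 kcal/mol in electronic energy above the reactant at its lowest located minimum at ωB97X-D/def2-TZVP//B3LYP-D3(BJ)/def2-SVP in the gas phase. For the step as a whole it has a -11.9 kcal/mol reaction energy in electronic energy between the reactant and the product, each at its lowest located minimum at ωB97X-D/def2-TZVP//B3LYP-D3(BJ)/def2-SVP in the gas phase. From B3LYP-D3(BJ)/def2-SVP to ωB97X-D/def2-TZVP//B3LYP-D3(BJ)/def2-SVP the barrier, counted from the reactant at its lowest located minimum, rises by 11.1 kcal/mol; both barriers are in electronic energy in the gas phase.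

That leaves ωB97M-V/def2-TZVP: what does it make of the same saddle point? The answer is a barrier that comes to 27.7 kcal/mol in electronic energy above the reactant at its lowest located minimum at ωB97M-V/def2-TZVP//B3LYP-D3(BJ)/def2-SVP in the gas phase. The two minima are separated by a -12.3 kcal/mol reaction energy in electronic energy between the reactant and the product, each at its lowest located minimum at ωB97M-V/def2-TZVP//B3LYP-D3(BJ)/def2-SVP in the gas phase. From B3LYP-D3(BJ)/def2-SVP to ωB97M-V/def2-TZVP//B3LYP-D3(BJ)/def2-SVP the barrier, counted from the reactant at its lowest located minimum, rises by 12.7 kcal/mol; both barriers are in electronic energy in the gas phase.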